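Both paths start from the same two molecules, the nitrone `CC(=O)/[CH:6]=[N+:7](/C)[O-:4]` and the terminal alkyne `c1cncc(C[C:9]#[CH:1])c1`. Both join them in one step into a five-membered ring that holds N7 and O4 side by side, with the acetyl group on C6 and the methyl group on N7. On either path C6-N7 drops to a single bond, and the triple bond between C1 and C9 becomes a double bond. In the alkyne, C1 carries a hydrogen and C9 carries the methylene link to the pyridine ring. The two ends of the triple bond differ, so the alkyne can meet the nitrone two ways round.

The substituted carbon at carbon path is drawn as `CC(=O)/[CH:6]=[N+:7](/C)[O-:4].c1cncc(C[C:9]#[CH:1])c1>>CC(=O)[C@@H:6]1[N:7](C)[O:4][CH:1]=[C:9]1Cc1cccnc1`. Here C6-C9 forms and O4-C1 forms. In the ring, C9 with its side chain is bonded to C6, and C1 with its hydrogen is bonded to O4. The substituted carbon at oxygen path is drawn as `CC(=O)/[CH:6]=[N+:7](/C)[O-:4].c1cncc(C[C:9]#[CH:1])c1>>CC(=O)[C@H:6]1[N:7](C)[O:4][C:9](Cc2cccnc2)=[CH:1]1`. Here C6-C1 forms and O4-C9 forms. In this ring, C9 with its side chain is bonded to O4, and C1 with its hydrogen is bonded to C6.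

The atoms are the same and the partners are swapped, so three questions are open. How far have the new bonds come at each transition state? How high is each barrier? Is there a clear gap between the two?

Both transition states share a shape: the reacting atoms form a ring of five atoms, and the carbonyl group on C6 is s-trans. Bond orders are Wiberg bond orders in the IAO basis, at B3LYP-D3(BJ)/def2-SVP. Take the two orientations one at a time. The optimised structure shows 2.25 Å for C6-C9 and 2.01 Å for O4-C1 at the transition state of the substituted carbon at carbon path, along with a synchronicity of 0.95 at the transition state of the substituted carbon at carbon path. On average the two forming bonds stand at 33% of their change in bond order at the transition state of the substituted carbon at carbon path. Turning to the other orientation, the optimised structure has 2.15 Å for C6-C1 and 2.13 Å for O4-C9 at the transition state of the substituted carbon at oxygen path, along with a synchronicity of 0.90 at the transition state of the substituted carbon at oxygen path. On average the two forming bonds stand at 32% of their change in bond order at the transition state of the substituted carbon at oxygen path.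

Now the height of the barrier on each path. What follows is electronic energy at ωB97M-V/def2-TZVP on geometries from B3LYP-D3(BJ)/def2-SVP in the gas phase, with each barrier counted from the separated molecules, wherever nothing else is named. For the two paths, the barrier in electronic energy above the separated molecules at ωB97M-V/def2-TZVP//B3LYP-D3(BJ)/def2-SVP in the gas phase on the substituted carbon at carbon path, 9.5 kcal/mol, and that on the substituted carbon at oxygen path, 9.1 kcal/mol, are about the same. Does that leave a clear gap between the two orientations? The barrier in electronic energy above the separated molecules at ωB97M-V/def2-TZVP//B3LYP-D3(BJ)/def2-SVP in the gas phase of the substituted carbon at oxygen path and that of the substituted carbon at carbon path lie 0.4 kcal/mol apart, which counts as about the same. The substituted carbon at oxygen path and the substituted carbon at carbon path lie too close to name a winner.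

What, if anything, sets the two transition states apart? Taking the progress of the new bonds, the mean share of their change in bond order that the two forming bonds have made at the transition state of the substituted carbon at carbon path, 33%, and that at the transition state of the substituted carbon at oxygen path, 32%, are about the same. As for where each saddle point stands on its path, the transition state is early in both paths. And the balance between the two new bonds? At the transition state of the substituted carbon at carbon path, O4-C1 and C6-C9 are about equally far along.

The two product rings carry the side chain on different ring carbons. Setting each product against its starting molecules, the reaction energy in electronic energy between the separate, relaxed molecules of the two sides at ωB97M-V/def2-TZVP//B3LYP-D3(BJ)/def2-SVP in the gas phase on the substituted carbon at carbon path, -52.3 kcal/mol, and that on the substituted carbon at oxygen path, -53.2 kcal/mol, are about the same. A second set of barriers comes from the method behind the geometries. The barrier in electronic energy above the separated molecules at B3LYP-D3(BJ)/def2-SVP in the gas phase on the substituted carbon at carbon path, 4.4 kcal/mol, and that on the substituted carbon at oxygen path, 4.9 kcal/mol, are about the same.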